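What sits on and next to the reacting atoms in `Fc1cccc([C:4]([CH:9]=[CH2:1])=[N+:5]=[N-:8])c1>>Fc1cccc([C:4]2=[CH:9][CH2:1][N:8]=[N:5]2)c1`? C4 carries three groups: the diazo group through N5, the vinyl group through C9, and a phenyl ring with a fluorine atom meta to the point of attachment. C9 bears one hydrogen, and C1 is the methylene end of the vinyl group.

The step drawn here, read from left to right, is a 1,5-electrocyclisation of a vinyldiazo compound to a 3H-pyrazole.

What does the reactant look like at its two ends? The reactant is the vinyldiazo compound `[CH2:1]=[CH:9][C:4](=[N+:5]=[N-:8])c1cccc(F)c1`, an open chain of five atoms running from C1 through C9, C4 and N5 to N8. As drawn, N5 has the formal positive charge and N8, the terminal atom, the formal negative charge.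

What does the product look like? The product `Fc1cccc([C:4]2=[CH:9][CH2:1][N:8]=[N:5]2)c1` is a five-membered ring of C4, C9, C1, N8 and N5, with no formal charges and a double bond between N5 and N8. C1 is a ring methylene carbon between C9 and N8, and C4 is the ring atom that bears the fluorinated phenyl ring.

Which bonds are new and which are gone? C1-N8 forms and closes the ring, and no bond is gone. C1-C9 and C4-N5 drop to single bonds, and C4-C9 rises to a double bond.

Each reaction energy is taken between the reactant and the product, each at its lowest located minimum; the energies are electronic, in the gas phase; only the level of the energy changes: the geometries are those of B3LYP-D3(BJ)/def2-SVP.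

For this step the calculation gives a reaction energy of -8.4 kcal/mol at B3LYP-D3(BJ)/def2-SVP and of -15.1 kcal/mol at ωB97M-V/def2-TZVP; the shift is -6.7 kcal/mol.

In this class, with 97 steps counted, the shift has a median of -6.7 kcal/mol, eight of ten from -7.8 kcal/mol to -5.7 kcal/mol; this step is among those counted and lies inside that span.

For a further step in this class, its reaction energy at B3LYP-D3(BJ)/def2-SVP less 6.7 kcal/mol stands for the one at ωB97M-V/def2-TZVP, usually to within 1.1 kcal/mol, as far as that span reaches from the median; it is the shift's spread that the margin measures: how near either level comes to the true value is another matter.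

Worked on this step, -8.4 kcal/mol less 6.7 kcal/mol makes -15.1 kcal/mol: the value at ωB97M-V/def2-TZVP, to the tenth.

How often such an estimate holds was counted on some computed cases of the class; for further cases it may hold less often.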